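Take the step as drawn, `Br[C:8]#[N+:9][O-:5].C[C:4](C)=[CH:3]c1cccnc1>>C[C:4]1(C)[C:8](Br)=[N:9][O:5][C@@H:3]1c1cccnc1`. In the first molecule C8 carries a bromine atom and a triple bond to N9. N9 bears the formal positive charge, and O5, bonded to it, bears the formal negative charge. In the second molecule C3 and C4 are joined by a double bond. C4 carries two methyl groups, while C3 carries one hydrogen and a pyridine ring. The two ends of the double bond thus differ in their substituents.

Two bonds must form: C8-C4 and O5-C3. C4-C3 drops to a single bond, and C8-N9 drops to a double bond. In the product as drawn, C4, C8, N9, O5 and C3 make up a five-membered ring. The bromine atom stays on C8, the two methyl groups stay on C4, and the pyridine ring stays on C3, which is now a stereocentre.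

As drawn, from left to right, this step is a 1,3-dipolar cycloaddition of a nitrile oxide to an alkene.

At the saddle point of this step the reacting atoms form a ring of five atoms. That saddle point and the minima on both sides were optimised at B3LYP-D3(BJ)/def2-SVP in the gas phase, and every other level here is a single point on those structures. What barrier does the step have at each level? What reaction energy stands beside it? And how far does each level lie from the level of the optimisation?

Throughout, energies are given in electronic energy at B3LYP-D3(BJ)/def2-SVP in the gas phase and a barrier is counted from the separated molecules, unless something else is named. The starting value for this step is a barrier that comes to 7.0 kcal/mol in electronic energy above the separated molecules at B3LYP-D3(BJ)/def2-SVP in the gas phase. The first single point keeps the basis set of the optimisation and gives a barrier that comes to 16.4 kcal/mol in electronic energy above the separated molecules at B3LYP/def2-SVP//B3LYP-D3(BJ)/def2-SVP in the gas phase. The next takes another basis set and gives a barrier that comes to 14.0 kcal/mol in electronic energy above the separated molecules at B3LYP/6-31G(d)//B3LYP-D3(BJ)/def2-SVP in the gas phase. The last single point, with a third basis set, gives a barrier that comes to 9.1 kcal/mol in electronic energy above the separated molecules at B3LYP-D3(BJ)/def2-TZVP//B3LYP-D3(BJ)/def2-SVP in the gas phase.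

Now the product side, taken level by level in the same order. The optimisation's own level has a -49.5 kcal/mol reaction energy in electronic energy between the separate, relaxed molecules of the two sides at B3LYP-D3(BJ)/def2-SVP in the gas phase. The first single point has a -40.1 kcal/mol reaction energy in electronic energy between the separate, relaxed molecules of the two sides at B3LYP/def2-SVP//B3LYP-D3(BJ)/def2-SVP in the gas phase. The next has a -45.3 kcal/mol reaction energy in electronic energy between the separate, relaxed molecules of the two sides at B3LYP/6-31G(d)//B3LYP-D3(BJ)/def2-SVP in the gas phase. The last has a -45.8 kcal/mol reaction energy in electronic energy between the separate, relaxed molecules of the two sides at B3LYP-D3(BJ)/def2-TZVP//B3LYP-D3(BJ)/def2-SVP in the gas phase.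

That leaves the barrier of each single point set against the barrier of the optimisation's level. For the level that shares its basis set, going from B3LYP-D3(BJ)/def2-SVP to B3LYP/def2-SVP//B3LYP-D3(BJ)/def2-SVP, in electronic energy in the gas phase, raises the barrier, counted from the separated molecules, by 9.4 kcal/mol. Next, going from B3LYP-D3(BJ)/def2-SVP to B3LYP/6-31G(d)//B3LYP-D3(BJ)/def2-SVP, in electronic energy in the gas phase, raises the barrier, counted from the separated molecules, by 7.0 kcal/mol. Finally, going from B3LYP-D3(BJ)/def2-SVP to B3LYP-D3(BJ)/def2-TZVP//B3LYP-D3(BJ)/def2-SVP, in electronic energy in the gas phase, raises the barrier, counted from the separated molecules, by 2.1 kcal/mol. Outside that comparison, ωB97M-V/def2-TZVP, which benchmarks usually find more accurate, gives this step a reaction energy of -57.9 kcal/mol on the same geometries.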